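The bonds that have to be made and broken are read from the labelled reaction `C[C:4]#[CH:3].Clc1cccc([S:9][OH:2])c1>>C[C:4](=[CH2:3])[S@:9](c1cccc(Cl)c1)=[O:2]`. As drawn, from left to right, this step is a syn addition of a sulfenic acid to an alkyne over five centres, giving the vinyl sulfoxide. On the product side C3-H2 and C4-S9 are new, and O2-H2 is gone. Hydrogen H2 passes from O2 to C3. Two molecules stand on the left. One is propyne, a terminal alkyne of three carbons: C3 is the end carbon and carries one hydrogen, C4 is the inner alkyne carbon and carries the methyl group, and C3-C4 is the triple bond. The other is the sulfenic acid: S9 is bonded to a benzene ring and to O2, O2 carries H2, and a chlorine stands on the ring meta to the carbon bearing S9. One molecule stands on the right, the vinyl sulfoxide. In it C3-C4 is a double bond. C3 is a methylene end with two hydrogens, one of them the former H2. C4 carries the methyl group and S9. S9 carries the ring and O2, which is drawn doubly bonded to sulfur and has no hydrogen. S9 is drawn as a stereocentre, with its configuration specified. One set of geometries, optimised at B3LYP-D3(BJ)/def2-SVP, serves both levels; the energies are electronic, in the gas phase; reaction energies are differences between the separate, relaxed molecules of the two sides. The reaction energy of this step is -24.3 kcal/mol at B3LYP-D3(BJ)/def2-SVP, -28.9 kcal/mol at ωB97M-V/def2-TZVP, a shift of -4.6 kcal/mol. Over 289 counted steps of this class, the shift has a median of -4.4 kcal/mol, eight of ten from -5.1 kcal/mol to -2.8 kcal/mol; this step is among those counted and lies inside that span. With a further step of this class in hand, the estimate of the reaction energy at ωB97M-V/def2-TZVP is the value at B3LYP-D3(BJ)/def2-SVP less 4.4 kcal/mol; 1.6 kcal/mol is the margin, that span's farthest reach from its median; that margin is on the change of level alone. On this step: -24.3 kcal/mol less 4.4 kcal/mol gives -28.7 kcal/mol, against -28.9 kcal/mol at ωB97M-V/def2-TZVP, 0.2 kcal/mol away, inside the margin.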